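Which bonds change when the two partners of `Br[c:4]1o[cH:5][cH:9][cH:1]1.N/C(=[O+]\[B-](Cl)(Cl)Cl)[CH:8]=[CH2:7]>>N/C(=[O+]\[B-](Cl)(Cl)Cl)[C@H:8]1[C@:4]2(Br)O[C@@H:5]([CH:9]=[CH:1]2)[CH2:7]1` react, and how high is the barrier of that step?

The ring of atoms in which the bonds change at the saddle point has six atoms: C4, C1, C9, C5, C7 and C8. Four of them come from the furan `Br[c:4]1[cH:1][cH:9][cH:5]o1`, a five-membered ring that holds one oxygen, with bromine on C4. C4 and C5 are the two carbons bonded to that oxygen, and C1 and C9 are the two carbons between them. As drawn, the furan has the double bonds C4-C1 and C9-C5, joined by the single bond C1-C9, so it offers a diene with its ends at C4 and C5. The other two atoms, C8 and C7, are the vinyl carbons of `[CH2:7]=[CH:8]/C(N)=[O+]/[B-](Cl)(Cl)Cl`. C7 is a terminal methylene, and C8 carries the amide carbon, which bears an amino group and an oxygen bonded to boron. That boron holds three chlorines; the oxygen is drawn with a formal plus charge and the boron with a formal minus charge.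

The product joins C4 to C8 and C5 to C7. C4-C8 forms and C5-C7 forms, so two new carbon-carbon bonds close a bicycle. In the same step C8-C7 drops to a single bond, C4-C1 drops to a single bond and C9-C5 drops to a single bond, and C1-C9 rises to a double bond. In the product C4 and C5 are the bridgeheads, spanned by the ring oxygen, by C1 and C9, and by C8 and C7. Bromine stays on C4, and the amide group stays on C8, the neighbour of C4. The transition state of this step is endo, with the amide carbonyl group s-cis to the C8-C7 double bond and with boron anti.

Each number in a solvent rests on single points at the gas-phase geometries, in electronic energy at B3LYP-D3(BJ)/def2-SVP, and is set against the gas phase; the barrier is counted from the complex of the two partners; up to 0.5 kcal/mol counts as about the same. For this saddle point the calculation finds a barrier of 14.5 kcal/mol in the gas phase. The boron keeps its three chlorines in the drawn product. Acetonitrile lowers the barrier by 0.4 kcal/mol in the conductor-like model and lowers it by 1.1 kcal/mol in SMD: the first counts as about the same as in the gas phase. The ring oxygen stays bonded to C4 and C5 as drawn. Toluene lowers the barrier by 0.3 kcal/mol in the conductor-like model and lowers it by 1.1 kcal/mol in SMD: the first counts as about the same as in the gas phase. The nitrogen of the amide group stays on the amide carbon as drawn. Acetonitrile and toluene leave the barrier about where the other does, 0.1 kcal/mol apart, both in the conductor-like model. C1 and C9 carry one hydrogen each in the furan and in the product as drawn. The charges are IAO charges. The labelled atoms are C4, C1, C9 and C5 of the furan ring and C8 and C7 of the vinyl group, and at them C4-C8 and C5-C7 form, C1-C9 rises to a double bond, and C4-C1, C9-C5 and C8-C7 drop to single bonds. At the transition state the labelled atoms bear 0.13 e more charge, signs aside, than at the reactant end of the path. Of every 100 steps computed alike whose labelled atoms bear over 0.10 e more charge, signs aside, at the transition state, acetonitrile in the conductor-like model lowers the barrier in 64, leaves it about the same in 20 and raises it in 16: this step is one of the 20 with about the same barrier; in SMD acetonitrile lowers this step's barrier.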